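In the reactant of `C/[N:9]=[CH:3]/[CH:5]=[CH:6]\[O:1][C:7](=O)c1ccccc1Cl>>C[N:9](/[CH:3]=[CH:5]\[CH:6]=[O:1])[C:7](=O)c1ccccc1Cl`, a methyl group sits on N9 and an ortho-chlorobenzoyl group sits on O1, with C7 as the carbonyl carbon of that group. The step drawn here, read from left to right, is a 1,5-shift of an acyl group from oxygen to nitrogen. The reactant is an open chain with N9 and O1 at its two ends and three carbons, C3, C5 and C6, between them, each of the three bearing one hydrogen. N9 carries a double bond to C3, which is joined by a single bond to C5, and C5 carries a double bond to C6, which bears O1. This makes N9 the nitrogen of an imine and O1 the single-bonded oxygen of an enol ester. The aromatic ring on C7 has its chlorine on the ring carbon next to the one that bears C7. The product is an amide and an aldehyde in one open chain: N9 is the amide nitrogen, bonded to the methyl group, to C3 and to the acyl carbon C7, while C6 is the aldehyde carbon, with O1 as its carbonyl oxygen. The new bond on the product side is N9-C7, and the bond that is gone is O1-C7. Along the chain, N9-C3 drops to a single bond, C3-C5 rises to a double bond, C5-C6 drops to a single bond, and C6-O1 rises to a double bond. Electronic energies in the gas phase are used throughout; one set of geometries, optimised at B3LYP-D3(BJ)/def2-SVP, serves both levels; by reaction energy is meant the difference between the reactant and the product, each at its lowest located minimum. From B3LYP-D3(BJ)/def2-SVP to B3LYP-D3(BJ)/def2-TZVP this step's reaction energy goes from -9.0 kcal/mol to -7.3 kcal/mol: the reaction energy shifts by +1.7 kcal/mol. Within the class, over 156 counted steps, the same change of level shifts the reaction energy by +1.5 kcal/mol in the median, by +0.6 kcal/mol to +2.4 kcal/mol in eight of ten; this step is among those counted and lies inside that span. On a further step of the class, the reaction energy at B3LYP-D3(BJ)/def2-TZVP is estimated as the one at B3LYP-D3(BJ)/def2-SVP plus 1.5 kcal/mol, allowing 0.9 kcal/mol (how far that span reaches from its median); such a margin covers the move from one level to the other and says nothing of the error left at the second. Worked on this step, -9.0 kcal/mol plus 1.5 kcal/mol makes -7.5 kcal/mol; the value computed at B3LYP-D3(BJ)/def2-TZVP is -7.3 kcal/mol, 0.2 kcal/mol away, inside the margin.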